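The methoxycarbonyloxy member: `C[N+:7](=[CH2:4])[N-:2]C(=O)C(F)(F)F.COC(=O)O[CH:9]=[CH2:1]>>COC(=O)O[C@H:9]1[N:2](C(=O)C(F)(F)F)[N:7](C)[CH2:4][CH2:1]1`

The cyclopropyl member: `C[N+:7](=[CH2:4])[N-:2]C(=O)C(F)(F)F.C1CC1[CH:9]=[CH2:1]>>C[N:7]1[CH2:4][CH2:1][C@H:9](C2CC2)[N:2]1C(=O)C(F)(F)F`

One class holds both reactions shown: taken from left to right as drawn, either one is a 1,3-dipolar cycloaddition of an azomethine imine to an alkene.

The methoxycarbonyloxy member and the cyclopropyl member differ in one group, the substituent on C9. The left-hand side of each holds two separate molecules. One of them is common to both members: an azomethine imine in which N7 carries a methyl group and a double bond to the methylene carbon C4, and N2 carries a trifluoroacetyl group. N7 bears a formal positive charge and N2 a formal negative charge. The other molecule is an alkene, with C9 joined by a double bond to the terminal methylene carbon C1. In the methoxycarbonyloxy member, C9 carries the methoxycarbonyloxy group through its oxygen; in the cyclopropyl member, C9 carries the cyclopropyl group through a ring carbon. The right-hand side of each holds one uncharged molecule with a five-membered ring. The ring runs N2, N7, C4, C1, C9 and back to N2. The new bonds are C4-C1 and N2-C9. C4-N7 drops to a single bond, and C1-C9 drops to a single bond. On both sides the changed group stands directly on C9, itself an atom whose bonds change; on the right-hand side C9 is a ring carbon bonded to N2 and C1.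

What is compared throughout is the electronic reaction energy in the gas phase; reaction energies are ranked with their signs, the more negative being the lower, and not ranked at 1.0 kcal/mol or less apart; either member's reaction energy is a difference between the separate, relaxed molecules of the two sides: right-hand side less left-hand side; at neither level is a structure relaxed again: reactants and products stand as optimised at B3LYP-D3(BJ)/def2-SVP. Taken at M06-2X/def2-TZVP, the reaction energy is -45.1 kcal/mol in the methoxycarbonyloxy member's case and -43.4 kcal/mol in the cyclopropyl member's; the methoxycarbonyloxy member's reaction energy is the lower of the two, by 1.7 kcal/mol. At ωB97M-V/def2-TZVP the methoxycarbonyloxy member shows a reaction energy of -48.5 kcal/mol, the cyclopropyl member one of -45.9 kcal/mol, so that the methoxycarbonyloxy member lies 2.6 kcal/mol lower. On paper, the cyclopropyl member's reaction forwards and the methoxycarbonyloxy member's backwards add up to an exchange, whose energy is the cyclopropyl member's reaction energy less the methoxycarbonyloxy member's. On going from M06-2X/def2-TZVP to ωB97M-V/def2-TZVP the reaction energy of the methoxycarbonyloxy member shifts by -3.4 kcal/mol, the one of the cyclopropyl member by -2.5 kcal/mol; the difference between the two changes by 0.9 kcal/mol, from +1.7 kcal/mol to +2.6 kcal/mol. From 303 reactions of this class 288 pairs were formed and counted: this change of level shifts a reaction energy by 2.9 kcal/mol and the difference within a pair by 0.2 kcal/mol, median sizes; in eight pairs out of ten the difference changes by at most 0.5 kcal/mol; ranking is possible at M06-2X/def2-TZVP for 196 pairs: at ωB97M-V/def2-TZVP the ranking comes out the same in 187, opposite in none, too close to call in 9; the pairs counted for the class include this pair. Looking ahead to the next pair of this class, the difference at ωB97M-V/def2-TZVP can be put equal to the one at M06-2X/def2-TZVP, a rule that is off by 0.5 kcal/mol or less eight times out of ten; the lower member stays the lower in 187 of 196 pairs that can be ranked; one reaction energy alone shifts by 2.9 kcal/mol in the median, at least double the 0.2 kcal/mol of a difference; agreement between the two settings is counted; the accuracy of either level is a separate matter. In this pair the difference changes by 0.9 kcal/mol, outside the rule's 0.5 kcal/mol; at M06-2X/def2-TZVP as at ωB97M-V/def2-TZVP, the lower reaction energy belongs to the methoxycarbonyloxy member.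

How often such an estimate holds was counted on some computed cases of the class; for further cases it may hold less often.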